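`C=C/[CH:1]=[N+:2](/C)[CH2-:5].CO[CH:8]=[CH2:9]`

The bonds C1-C9 and C5-C8 have to be made in `C=C/[CH:1]=[N+:2](/C)[CH2-:5].CO[CH:8]=[CH2:9]>>C=C[C@@H:1]1[N:2](C)[CH2:5][C@@H:8](OC)[CH2:9]1`. As drawn, from left to right, this step is a 1,3-dipolar cycloaddition of an azomethine ylide to an alkene. Two bonds form, and no bonded pair of atoms comes apart. C1-N2 drops to a single bond. C9-C8 drops to a single bond.

In the ylide, C1 is joined to N2 by a double bond and carries a vinyl group. N2 bears a methyl group and the formal positive charge. C5 is a methylene end bonded to N2, and it bears the formal negative charge. In the alkene, C8 carries the methoxy group through its oxygen and is doubly bonded to C9, the methylene end. The ends of the ylide are therefore C1 and C5, and the ends of the alkene are C8 and C9. C1 meets C9 and C5 meets C8, so the carbon with the methoxy group becomes the neighbour of C5, and the carbon with the vinyl group becomes the neighbour of C9. The drawn product holds a five-membered ring of N2 and four carbons. In that ring N2 keeps its methyl group, C1 its vinyl group and C8 its methoxy group, and neither N2 nor C5 carries a formal charge. The path followed here is the endo one, with the methoxy group as the reference group.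

Throughout, read every energy as electronic energy at B3LYP-D3(BJ)/def2-SVP in the gas phase unless the sentence names something else, and every barrier as measured from the complex of the two partners. Here the bond orders are of Wiberg's kind, in the IAO basis. The pairs of atoms to look at are C1 with C9 and C5 with C8. In the calculation, at 1% of the stretch of the path in which the bonds change the electronic energy at B3LYP-D3(BJ)/def2-SVP in the gas phase is 2.6 kcal/mol above the complex of the two partners, with C1-C9 at 2.79 Å (bond order 0.06), C5-C8 at 2.74 Å (0.08).

Where does the transition state lie? The transition state lies at 36% of the stretch of the path in which the bonds change. How high does it stand? The calculation gives a barrier of 7.8 kcal/mol at B3LYP-D3(BJ)/def2-SVP in the gas phase, in electronic energy, above the complex of the two partners, with a barrier of 8.7 kcal/mol at ωB97M-V/def2-TZVP//B3LYP-D3(BJ)/def2-SVP in the gas phase, in electronic energy, above the complex of the two partners beside it. How far have the two forming bonds come at that point? The two forming bonds have made 29% of their change in bond order at the transition state, on average: by that measure (under 40% early, over 60% late) it is early; where it lies on the way, in per cent of the stretch, is another measure. The path has a single stage.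

On the product side of the saddle point, the pairs to look at are again C1 with C9 and C5 with C8. At 77% of the stretch of the path in which the bonds change the electronic energy at B3LYP-D3(BJ)/def2-SVP in the gas phase is 17.1 kcal/mol below the complex of the two partners, with C1-C9 at 1.98 Å (bond order 0.77), C5-C8 at 1.82 Å (0.83). From the point at 77% of that stretch the energy has 34.1 kcal/mol yet to fall to the minimum at the product end of the path. The step as a whole has a reaction energy of -51.2 kcal/mol at B3LYP-D3(BJ)/def2-SVP in the gas phase, in electronic energy, between the minima at the two ends of the path. For steps of this kind the more reliable ωB97M-V/def2-TZVP puts the reaction energy about 9 kcal/mol lower than B3LYP-D3(BJ)/def2-SVP does, which would make it about -60 kcal/mol for this step.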